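Two starting structures and two ways to join them: that is the whole question here. The partners are `COC/[C:7](C)=[S+:8]/[O-:4]` and `FC(F)(F)[C:9]#[CH:3]`, and they are the same for both paths; what differs is which way round the alkyne is taken up. Look at the sulfur compound. C7 carries a methyl group and a methoxymethyl group and is double-bonded to S8; S8 has a formal positive charge and is bonded to O4, which has a formal negative charge. That gives a chain of three atoms, C7, S8 and O4. The alkyne has a triple bond between C3, which carries a hydrogen, and C9, which carries the trifluoromethyl group. Each end of the chain picks up one alkyne carbon, and a five-membered ring closes that holds S8 between C7 and O4.

On the substituted carbon at oxygen path, C7-C3 forms and O4-C9 forms, as in `COC/[C:7](C)=[S+:8]/[O-:4].FC(F)(F)[C:9]#[CH:3]>>COC[C@:7]1(C)[S:8][O:4][C:9](C(F)(F)F)=[CH:3]1`. The product, `COC[C@@:7]1(C)[CH:3]=[C:9](C(F)(F)F)[O:4][S:8]1`, has C9, the carbon with the trifluoromethyl group, bonded to O4, and C3 bonded to C7. On the substituted carbon at carbon path, C7-C9 forms and O4-C3 forms, as in `COC/[C:7](C)=[S+:8]/[O-:4].FC(F)(F)[C:9]#[CH:3]>>COC[C@@:7]1(C)[S:8][O:4][CH:3]=[C:9]1C(F)(F)F`. The product, `COC[C@@:7]1(C)[S:8][O:4][CH:3]=[C:9]1C(F)(F)F`, has C9, the carbon with the trifluoromethyl group, bonded to C7, and C3 bonded to O4. On each path C7-S8 drops to a single bond and C3-C9 drops to a double bond. In each product C7 keeps its methyl and methoxymethyl groups and is now a ring carbon with four different neighbours.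

For the bonds, the bond orders are of Wiberg's kind, in the IAO basis, at B3LYP-D3(BJ)/def2-SVP. The fork comes down to orientation, and three questions stand open. How far have the new bonds come at each transition state? How high is each barrier? And do the two transition states differ in anything beyond their height?

At the transition state of either path the five reacting atoms form a ring: C7, S8, O4, C3 and C9. Take the substituted carbon at oxygen path. C7-C3 has made 31% of its change in bond order at the transition state of the substituted carbon at oxygen path, and O4-C9 has made 27% of its change in bond order. Now turn the alkyne the other way round. C7-C9 has made 28% of its change in bond order at the transition state of the substituted carbon at carbon path, and O4-C3 has made 32% of its change in bond order.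

Next come the heights of the two transition states above the starting structures. What follows is electronic energy at ωB97M-V/def2-TZVP on geometries from B3LYP-D3(BJ)/def2-SVP in the gas phase wherever nothing else is named, with each barrier counted from the separated molecules. Setting the two paths side by side, from the substituted carbon at oxygen path to the substituted carbon at carbon path the barrier in electronic energy above the separated molecules at ωB97M-V/def2-TZVP//B3LYP-D3(BJ)/def2-SVP in the gas phase goes down by 2.3 kcal/mol, from 21.8 kcal/mol to 19.5 kcal/mol. On those two barriers, the substituted carbon at carbon path is favoured over the substituted carbon at oxygen path, of the paths computed.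

What, then, sets the two transition states apart? Start with how far the bonds have moved. The two paths are about the same in the mean share of their change in bond order that the two forming bonds have made and the synchronicity, all at the transition state. Where do they stand on the way from the starting structures to the ring? The transition state is early in both paths. And how do the two new bonds stand against each other on the substituted carbon at carbon path? At the transition state of the substituted carbon at carbon path, O4-C3 and C7-C9 are about equally far along.

The products are the other thing a synthetic chemist wants to see. For the ring with the trifluoromethyl carbon on O4, the calculation has a reaction energy of -54.1 kcal/mol in electronic energy between the separate, relaxed molecules of the two sides at ωB97M-V/def2-TZVP//B3LYP-D3(BJ)/def2-SVP in the gas phase on the substituted carbon at oxygen path. For the ring with that carbon on C7, it has a reaction energy of -58.0 kcal/mol in electronic energy between the separate, relaxed molecules of the two sides at ωB97M-V/def2-TZVP//B3LYP-D3(BJ)/def2-SVP in the gas phase on the substituted carbon at carbon path.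

And how do the two barriers stand at the level used for the geometries? The barrier in electronic energy above the separated molecules at B3LYP-D3(BJ)/def2-SVP in the gas phase on the substituted carbon at oxygen path, 12.0 kcal/mol, is higher than that on the substituted carbon at carbon path, 8.2 kcal/mol.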